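Which bonds change at the reacting atoms in the step drawn below, and what barrier does that step carry?

In the reactant, `CC[S:6]([CH2:9][CH3:7])=[N:3]S(=O)(=O)c1ccoc1`, sulfur S6 bears two ethyl groups and a double bond to nitrogen N3, and N3 bears a sulfonyl group whose sulfur carries two oxo groups and a furan ring. The step, with its reacting atoms labelled, is `CC[S:6]([CH2:9][CH3:7])=[N:3]S(=O)(=O)c1ccoc1>>[CH2:7]=[CH2:9].CC[S:6][NH:3]S(=O)(=O)c1ccoc1`. The step drawn here, read from left to right, is a syn elimination of a sulfilimine over five centres, the nitrogen taking the beta hydrogen, giving an alkene and a sulfenamide.

One ethyl group on S6 takes part: C9 is its methylene carbon, bonded to S6, and C7 is its methyl carbon, which bears H7 and two further hydrogens. N3 bears no hydrogen in the reactant, and its two neighbours are S6 and the sulfonyl sulfur. H7 and N3 are connected through the chain of C7, C9 and S6. No formal charge is drawn on S6 or N3. Two bonds break and one forms: H7-C7 breaks, C9-S6 breaks, and H7-N3 forms. Between the two carbons, C7-C9 rises to a double bond, which makes these two atoms ethene, `C=C`. The second product is the sulfenamide `CC[S:6][NH:3]S(=O)(=O)c1ccoc1`, in which S6 now bears one ethyl group and a single bond to N3, and N3 now bears a hydrogen beside its sulfonyl group.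

Both barriers start from the reactant at its lowest located minimum; B3LYP-D3(BJ)/def2-SVP is the level of geometries, harmonic frequencies and energies alike; the gas is ideal, 1 atm, 298.15 K; in this class one molecule passes through the saddle point. A Gibbs free energy of activation adds to the electronic barrier the changes in zero-point energy, thermal enthalpy and, times minus the temperature, entropy. -2.5 kcal/mol: that is the correction of this step, whose barrier is 23.4 kcal/mol in electronic energy and 20.9 kcal/mol in free energy. With 95 of the class's steps counted the median correction is -3.6 kcal/mol; four in five range from -4.2 kcal/mol to -3.1 kcal/mol; the step told here lies over that range. Take 3.6 kcal/mol off a further step's electronic barrier to estimate its barrier in free energy; of the class's counted steps at least four in five lay within the margin, 0.6 kcal/mol. Here: 23.4 kcal/mol less 3.6 kcal/mol leaves 19.8 kcal/mol, against 20.9 kcal/mol computed: 1.1 kcal/mol apart, outside the margin. This step's electronic barrier is better taken from ωB97M-V/def2-TZVP, which on the same geometries gives 35.3 kcal/mol.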